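Which bonds change in the step `C[C:9]#[N+:7][C-:5](c1cccc([N+](=O)[O-])c1)[CH:1]=[CH2:2]>>C[C:9]1=[N:7][C:5](c2cccc([N+](=O)[O-])c2)=[CH:1][CH2:2]1`, and what barrier does it carry? The reactant has a methyl group on C9 and a meta-nitrophenyl ring on C5, and C5 also carries the vinyl group made up of C1 and C2. The chain of reacting atoms runs C9, N7, C5, C1, C2, with a triple bond between C9 and N7 and a double bond between C1 and C2. N7 bears a formal positive charge and C5 a formal negative charge. C1 carries one hydrogen, C2 carries two, and C9 carries none. The nitro group lies outside this chain and appears unchanged on both sides of the arrow, with its own pair of formal charges. As drawn, from left to right, this step is a 1,5-electrocyclisation of a C-vinyl nitrile ylide. The two ends of the chain, C9 and C2, become bonded: C9-C2 forms, and this is the one new connection between atoms. No connection is lost. C9-N7 goes from a triple bond to a double bond. C1-C2 drops to a single bond. C5-C1 rises to a double bond. The product `C[C:9]1=[N:7][C:5](c2cccc([N+](=O)[O-])c2)=[CH:1][CH2:2]1` holds a new five-membered ring of four carbons and one nitrogen. C2 is now the methylene of that ring, the methyl group stays on C9 and the nitrophenyl ring stays on C5, while N7 carries no substituent and no formal charge. Counted from the reactant at its lowest located minimum: electronic energies, gas phase, geometries from B3LYP-D3(BJ)/def2-SVP throughout. 11.7 kcal/mol at B3LYP-D3(BJ)/def2-SVP, 11.0 kcal/mol at B3LYP-D3(BJ)/def2-TZVP: this step's barrier moves by -0.7 kcal/mol between the two. For that change the class's median is -0.7 kcal/mol over 66 steps computed alike; eight of ten lie between -1.2 kcal/mol and -0.5 kcal/mol; this step lies inside that span. In eight of ten or more of these steps the class's median, added to the barrier at B3LYP-D3(BJ)/def2-SVP, gave the barrier at B3LYP-D3(BJ)/def2-TZVP to within 0.5 kcal/mol: on a next step of the class computed alike allow for that much. On this step itself 11.7 kcal/mol with the median added gives 11.0 kcal/mol, 0.0 kcal/mol from the 11.0 kcal/mol at B3LYP-D3(BJ)/def2-TZVP: within that allowance; taken as it is, the barrier at B3LYP-D3(BJ)/def2-SVP misses that at B3LYP-D3(BJ)/def2-TZVP by 0.7 kcal/mol; this step is one of the 66 steps counted.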